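The question is which bonds change between the named atoms in `C[S@:6](=[O:4])[C:8]1([CH2:3]c2ccccc2)CCC1>>C[S:6][OH:4].c1ccc([CH:3]=[C:8]2CCC2)cc1`, and what sits at those atoms. The step drawn here, read from left to right, is a sulfoxide syn elimination. As drawn, the sulfur S6 of the reactant carries a methyl group and the oxygen O4, and its third bond goes to C8. C8 is a member of a four-membered carbon ring, and outside that ring its one further neighbour is C3. C3 is a benzylic methylene carbon: it bears a phenyl group and two hydrogens, one of which is H3. The bond C8-S6 breaks, and the sulfur unit leaves the carbon skeleton. H3 passes from C3 to O4: H3-C3 breaks and H3-O4 forms. The sulfur-oxygen bond, drawn double in the reactant, is drawn single in the product, where S6 holds the methyl group and a hydroxyl oxygen. That product is methanesulfenic acid. C3-C8 rises to a double bond, and the second product is benzylidenecyclobutane, an alkene with one hydrogen and the phenyl group on C3 and the two ring methylene carbons on C8. Barriers are heights above the reactant at its lowest located minimum; the structures are the gas-phase ones throughout, and a solvent model is laid on them in single-point calculations; the barriers told here are electronic energies, all at B3LYP-D3(BJ)/def2-SVP. From a conductor-like polarizable continuum model of acetonitrile to the SMD (solvation model based on density) continuum model of acetonitrile this step's barrier goes from 26.1 kcal/mol to 24.9 kcal/mol, a shift of -1.2 kcal/mol with the change of model. Among the steps counted for the class, 96 in all, the median of the shifts is -0.8 kcal/mol, and -1.0 kcal/mol to -0.4 kcal/mol is the span of eight in ten; this step is one of the counted; it lies below that span. For a further step that belongs to this class, take 0.8 kcal/mol off the value in the conductor-like model of acetonitrile, and the result estimates that step's barrier in the SMD model of acetonitrile; the margin that goes with the estimate is 0.4 kcal/mol (so far does the span reach from its median); the margin takes up the spread of the shift: how near a continuum model comes to a real solvent is another matter. This step's barrier by the rule is 26.1 kcal/mol less 0.8 kcal/mol, which is 25.3 kcal/mol, while the SMD model of acetonitrile gives 24.9 kcal/mol, and that leaves 0.4 kcal/mol, inside the margin; without the 0.8 kcal/mol of the rule the gap is 1.2 kcal/mol; a step past the span's end nearer the median may still be inside the margin, which goes by the longer side. On the same geometries the more reliable ωB97M-V/def2-TZVP puts this step's gas-phase barrier 11.3 kcal/mol higher than B3LYP-D3(BJ)/def2-SVP does.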